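`C[CH:6]=[C:3]=O.CC[CH:4]=[O:9]>>CC[C@H:4]1[C@H:6](C)[C:3](=O)[O:9]1`

`O=[C:3]=[CH:6]F.CC[CH:4]=[O:9]>>CC[C@@H:4]1[C@@H:6](F)[C:3](=O)[O:9]1`

Each of the two reactions drawn here, read from left to right, is a [2+2] cycloaddition of a ketene with a carbonyl compound to a beta-lactone.

One change separates the two: the group on C6 is a methyl group in the methyl member and a fluorine atom in the fluoro member. C6 is itself a reacting atom, and the group stands directly on it. In each ketene, C3 is the central carbon, doubly bonded to C6 on one side and to its own oxygen on the other; C6 also carries one hydrogen. The other molecule, shared by both members, is propanal: C4 is its carbonyl carbon, doubly bonded to O9 and carrying an ethyl group and a hydrogen. Two bonds form in both members: C6-C4 and C3-O9. C6-C3 drops to a single bond, and C4-O9 drops to a single bond. Each product is a beta-lactone with a four-membered ring. Its ring atoms are C3, C6, C4 and O9. C3 keeps its carbonyl oxygen outside the ring, C6 holds the varied group and C4 holds the ethyl group.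

Both kinds of energy rest on the geometries computed at B3LYP-D3(BJ)/def2-SVP, and the harmonic frequencies are computed there too; for either member a barrier is the height above the separated molecules; no lower barrier is named where the two lie within 1.0 kcal/mol; the barriers are told at B3LYP-D3(BJ)/def2-SVP, in the gas phase, all of them; 298.15 K and 1 atm, ideal gas, are the conditions of the free energies; at the saddle point the two molecules move as one: of two molecules' translation and rotation only one molecule's is left, and the free energy counts that loss where the electronic energy does not. The barriers in electronic energy are 19.3 kcal/mol for the methyl member and 8.3 kcal/mol for the fluoro member; between the two lies a gap of 11.0 kcal/mol, the fluoro member being the lower. In free energy, the methyl member has a barrier of 32.8 kcal/mol and the fluoro member one of 21.9 kcal/mol; the fluoro member's is the lower by 10.9 kcal/mol. From electronic energy to free energy the methyl member's barrier moves by +13.5 kcal/mol and the fluoro member's by +13.6 kcal/mol; the fluoro member's barrier less the methyl member's makes a gap of -11.0 kcal/mol before the change and of -10.9 kcal/mol after, a move of 0.1 kcal/mol. Over 461 counted pairs, made of 357 reactions of this class, a gap moves by 0.3 kcal/mol in the median where a barrier moves by 14.1 kcal/mol (sizes alone), and by 0.8 kcal/mol or less in eight pairs of ten; where the gap is called in electronic energy, in 338 pairs, the order holds in free energy in 325, turns in none and is too close to call in 13; this pair is one of those counted. As for a further pair of this class, the gap in free energy is usually found within 0.8 kcal/mol of the gap in electronic energy; a single barrier is another matter: its median move, 14.1 kcal/mol, is at least twice the gap's, 0.3 kcal/mol; what is counted is how the change of the kind of energy carries through a pair, not the error of the harmonic treatment. For this pair the gap's move is 0.1 kcal/mol: within the 0.8 kcal/mol of eight in ten; the fluoro member has the lower barrier in electronic energy and in free energy alike: the order holds.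

How often such an estimate holds was counted on some computed cases of the class; for further cases it may hold less often.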